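`CO[C:6](=O)[C@:7]1(C)[CH:8]=[CH:2][CH:4]=[C:9]1OC`

The reactant is a five-membered carbon ring in which C7 has four single bonds: one to the methyl group, one to the carbonyl carbon C6 of the ester group, and two to its ring neighbours C8 and C9. C8 carries a hydrogen and is double-bonded to C2. C9 carries a methoxy group and is double-bonded to C4, and C2 and C4 each carry a hydrogen. The reaction as drawn is `CO[C:6](=O)[C@:7]1(C)[CH:8]=[CH:2][CH:4]=[C:9]1OC>>CO[C:6](=O)[C@H:8]1[C:7](C)=[C:9](OC)[CH:4]=[CH:2]1`.

The step drawn here, read from left to right, is a [1,5]-sigmatropic shift of an acyl group around a cyclopentadiene ring.

The ester group leaves C7 and ends up on the adjacent ring carbon C8, which keeps its hydrogen. C6-C8 forms and C6-C7 breaks. In the ring, C7-C9 rises to a double bond and C2-C4 rises to a double bond, while C8-C2 drops to a single bond and C4-C9 drops to a single bond. How high is the saddle point of this shift, and how far does that number differ from level to level? The saddle point and the minima on both sides were optimised at B3LYP-D3(BJ)/def2-SVP, and every other level is a single point on those geometries.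

The setting, unless another is named: electronic energy, B3LYP-D3(BJ)/def2-SVP, the gas phase, with a barrier measured from the reactant at its lowest located minimum. For the optimised saddle point, the calculation finds a barrier that comes to 30.3 kcal/mol in electronic energy above the reactant at its lowest located minimum at B3LYP-D3(BJ)/def2-SVP in the gas phase. The first single-point series yields a barrier that comes to 28.5 kcal/mol in electronic energy above the reactant at its lowest located minimum at PBE0-D3(BJ)/def2-TZVP//B3LYP-D3(BJ)/def2-SVP in the gas phase. The second single-point series yields a barrier that comes to 31.2 kcal/mol in electronic energy above the reactant at its lowest located minimum at ωB97X-D/def2-SVP//B3LYP-D3(BJ)/def2-SVP in the gas phase.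

Now the two ends of the shift. The product has the methyl group on C7, the methoxy group on C9 and the ester group on C8. What energy separates it from the reactant? The optimised minima give a reaction energy that comes to 0.2 kcal/mol in electronic energy between the reactant and the product, each at its lowest located minimum at B3LYP-D3(BJ)/def2-SVP in the gas phase. The first single-point series returns a reaction energy that comes to -0.6 kcal/mol in electronic energy between the reactant and the product, each at its lowest located minimum at PBE0-D3(BJ)/def2-TZVP//B3LYP-D3(BJ)/def2-SVP in the gas phase. The second single-point series returns a reaction energy that comes to 0.4 kcal/mol in electronic energy between the reactant and the product, each at its lowest located minimum at ωB97X-D/def2-SVP//B3LYP-D3(BJ)/def2-SVP in the gas phase.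

How far does each single-point barrier stand from the value at the level of the geometry? For the first series, set against B3LYP-D3(BJ)/def2-SVP, PBE0-D3(BJ)/def2-TZVP//B3LYP-D3(BJ)/def2-SVP lowers the barrier, counted from the reactant at its lowest located minimum, by 1.8 kcal/mol; both barriers are in electronic energy in the gas phase. For the second series, set against B3LYP-D3(BJ)/def2-SVP, ωB97X-D/def2-SVP//B3LYP-D3(BJ)/def2-SVP moves the barrier, counted from the reactant at its lowest located minimum, by 0.9 kcal/mol: the two values count as about the same; both barriers are in electronic energy in the gas phase.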